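Note to self, start from the drawing: `COC[C:9]1=[CH:1][C@@H:4](C)[O:5]1>>COC[C:9](/[CH:1]=[CH:4]/C)=[O:5]`. On the left, C9 carries a methoxymethyl chain, C4 carries a methyl group and one hydrogen, C1 carries one hydrogen, and O5 carries nothing beyond its two ring bonds. These four atoms close a four-membered ring, running O5 to C9, C9 to C1, C1 to C4 and C4 back to O5. C9 and C1 share the ring's one double bond, so C9 is an alkene carbon that holds the ring oxygen, while C4 is a saturated stereocentre that holds the same oxygen. On the right the ring is gone: C9 is a ketone carbon with the methoxymethyl chain still on it, and C1 and C4 share a trans double bond with the methyl group on C4. Same atoms on both sides, so this is one molecule opening up, with nothing coming in from outside.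

Now the bookkeeping. O5-C4 breaks. O5-C9 rises to a double bond. C1-C4 rises to a double bond. C9-C1 drops to a single bond. That makes one bond broken and three bonds changing order, all of them inside the ring. Atom by atom: O5 starts with two single bonds and ends with one double bond to C9. C4 starts with four neighbours and ends with three, as an alkene carbon, and its stereocentre is gone. C1 keeps both neighbours, C9 and C4, and its double bond now runs to the C4 side. C9 keeps its three neighbours, and its double bond now runs to O5. The bonds to the methoxymethyl chain and to the methyl group are the same on both sides.

Energies are electronic, at B3LYP-D3(BJ)/def2-SVP; the barrier is counted from the minimum at the reactant end of the path; each number in a solvent rests on single points at the gas-phase geometries and is set against the gas phase; 0.5 kcal/mol or less counts as about the same. For this ring opening the calculation gives a barrier of 21.8 kcal/mol in the gas phase. For acetonitrile, the conductor-like model lowers the barrier by 1.6 kcal/mol; SMD lowers it by 1.2 kcal/mol. For toluene, the conductor-like model lowers the barrier by 0.9 kcal/mol; SMD lowers it by 0.6 kcal/mol. Of the two solvents in the conductor-like model, acetonitrile gives the lower barrier, by 0.7 kcal/mol. By charge is meant the IAO charge. The labelled atoms are the ring atoms of the drawn reactant, C9, C1, C4 and O5, and the bonds that change at them are O5-C4, O5-C9, C1-C4 and C9-C1. At the transition state the labelled atoms bear 0.17 e more charge, signs aside, than at the reactant end of the path. In every 100 steps computed alike whose labelled atoms bear over 0.10 e more charge, signs aside, at the transition state, acetonitrile in the conductor-like model lowers the barrier in 64, raises it in 15 and leaves it about the same in 21: this step belongs to the 64 with the lower barrier; in SMD acetonitrile lowers this step's barrier.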